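How close can somebody come to this barrier and this transition state with nothing but the structures in hand?

Let us begin with what the forecaster had. The reaction as drawn is `C[CH:1]=[N+:6]=[N-:3].Clc1cccc(C[C:2]#[CH:9])c1>>C[C@H:1]1[N:6]=[N:3][C:2](Cc2cccc(Cl)c2)=[CH:9]1`. That drawing and the list of bonds that change were in its hands, along with the level and the medium; no computed number was.

As drawn, from left to right, this step is a 1,3-dipolar cycloaddition of a diazo compound to an alkyne.

Partner A is `C[CH:1]=[N+:6]=[N-:3]`, which bears C1, N3 and N6, and partner B is `[CH:9]#[C:2]Cc1cccc(Cl)c1`, which bears C2 and C9. In partner A, N6 stands between C1 and N3, and C1 carries a methyl group. In partner B, C9 is the terminal carbon of the triple bond. C2 carries a methylene group that leads to a benzene ring with a chlorine atom on it. Two bonds form, C1-C9 and N3-C2, and a ring of five atoms closes.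

From these drawings the forecaster reasoned that C1 would be the nucleophilic end of the dipole. It expected the methyl group on C1 to raise the dipole's donor orbital and to trim the barrier a little. The forecaster judged that the group on C2 would be only weakly perturbing, and that the chlorine should hardly matter. The forecaster inferred a figure for the barrier from these points. It expected C1 to reach for C9, whose coefficient in the accepting orbital should be the larger. N3 would then close onto C2. The forecaster thought the carbon-carbon interaction would be the main orbital interaction. It expected C1-C9 to be the shorter of the two distances at the transition state, with N3-C2 clearly longer. The forecaster concluded that both forming bonds would still be long and the multiple bonds largely intact, and that the transition state would be early.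

Now let us go through the calculation, one item at a time, and distances are the place to start. The optimised transition state has C1-C9 measuring 2.23 Å at the transition state; the forecast of 2.22 Å for C1-C9 turned out 0.01 Å too short, which counts as a hit. On the nitrogen side the computed structure shows N3-C2 measuring 2.39 Å. The forecast of 2.48 Å for N3-C2 turned out 0.09 Å too long, which counts as a hit. Once the ring has closed, the path ends with C1-C9 measuring 1.49 Å at the product end of the path and N3-C2 measuring 1.44 Å.

How far have the forming bonds come? For that we need a measure, and the bond orders are of Wiberg's kind, in the IAO basis and the charges are IAO charges, at B3LYP-D3(BJ)/def2-SVP. In that measure the saddle point has a bond order of 0.30 for C1-C9 at the transition state and a bond order of 0.22 for N3-C2. Inside the two partners the bonds stand at a bond order of 1.31 for C1-N6, a bond order of 2.57 for C9-C2 and a bond order of 2.29 for N6-N3. C1-C9 has made 30% of its change in bond order, and N3-C2 has made 21% of its change in bond order. The two forming bonds have made 25% of their change in bond order on average. The blind forecast that the transition state would be early holds: this is an early transition state.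

Energies come next: here the level is M06-2X/def2-TZVP//B3LYP-D3(BJ)/def2-SVP in the gas phase, energies are told in electronic energy and a barrier is measured from the separated molecules, save where something else is named. Look at the frontier orbitals of the partners. Partner A has the HOMO of partner A at -5.7 eV at B3LYP-D3(BJ)/def2-SVP and the LUMO of partner A at -1.2 eV at B3LYP-D3(BJ)/def2-SVP. Partner B has the HOMO of partner B at -6.7 eV at B3LYP-D3(BJ)/def2-SVP and the LUMO of partner B at -0.6 eV at B3LYP-D3(BJ)/def2-SVP. The gap from the HOMO of partner A to the LUMO of partner B at B3LYP-D3(BJ)/def2-SVP, 5.1 eV, is smaller than the gap from the HOMO of partner B to the LUMO of partner A at B3LYP-D3(BJ)/def2-SVP, 5.5 eV. As for the charge, partner A has given up 0.11 e of charge at the transition state, and partner B has taken up 0.11 e of charge at the transition state.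

The path has a single stage. Over the whole step the calculation records a -55.5 kcal/mol reaction energy at M06-2X/def2-TZVP//B3LYP-D3(BJ)/def2-SVP in the gas phase, in electronic energy, between the separate, relaxed molecules of the two sides. The cost of reaching the saddle point can be split into its parts: the 15.3 kcal/mol of electronic energy to distort partner A, the 8.2 kcal/mol of electronic energy to distort partner B and the electronic interaction energy of -12.9 kcal/mol between them add up to the barrier of 10.6 kcal/mol in electronic energy above the separated molecules at B3LYP-D3(BJ)/def2-SVP in the gas phase. The climb comes out as a barrier of 15.3 kcal/mol at M06-2X/def2-TZVP//B3LYP-D3(BJ)/def2-SVP in the gas phase, in electronic energy, above the separated molecules. The blind forecast of 17.0 kcal/mol for the barrier in electronic energy above the separated molecules at M06-2X/def2-TZVP//B3LYP-D3(BJ)/def2-SVP in the gas phase turned out 1.7 kcal/mol too high, which counts as a hit.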